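Notes to self on this cycloaddition. The two molecules are `N#C[c:4]1[cH:1][cH:8]o[cH:9]1` and `c1csc([CH:5]=[O:2])c1`. In the furan the cyano group sits on C4. C4 is bonded to C1 on one side and to C9 on the other. C8 and C9 are the two ring carbons next to the ring oxygen, and each carries a hydrogen. In the aldehyde, C5 carries the thiophene ring and is doubly bonded to O2. The product is `N#C[C:4]1=[CH:1][C@@H:8]2O[C@H:9]1[O:2][C@@H:5]2c1cccs1`.

Reading the bond changes off the drawings: C8-C5 forms and C9-O2 forms. The cyano-bearing C4 is the neighbour of C9, the carbon that takes the oxygen end of the carbonyl group, while the thienyl-bearing C5 goes to C8. C1-C4 rises to a double bond. C1-C8, C4-C9 and C5-O2 drop to single bonds. The furan oxygen stays where it is and ends up as a bridge between C8 and C9 in the bicyclic product. At the saddle point the reacting atoms C8, C1, C4, C9, O2 and C5 form a ring of six atoms, and the shape is endo.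

The saddle point and the minima on both sides were optimised at B3LYP-D3(BJ)/def2-SVP in the gas phase; each of the other levels is a single point on those geometries. Convention for everything below: energies are given in electronic energy at B3LYP-D3(BJ)/def2-SVP in the gas phase, unless something else is named, and a barrier is counted from the separated molecules.

Open questions for this one saddle point. How high is the barrier at the geometry's own level? How does the number differ when the basis set is exchanged under the same method, and how when the method itself is exchanged?

Shifts before absolute values, basis sets before other methods. For the Pople-type basis, going from B3LYP-D3(BJ)/def2-SVP to B3LYP-D3(BJ)/6-31G(d)//B3LYP-D3(BJ)/def2-SVP, in electronic energy in the gas phase, moves the barrier, counted from the separated molecules, by 0.8 kcal/mol, which counts as about the same. For the triple-zeta basis, going from B3LYP-D3(BJ)/def2-SVP to B3LYP-D3(BJ)/def2-TZVP//B3LYP-D3(BJ)/def2-SVP, in electronic energy in the gas phase, raises the barrier, counted from the separated molecules, by 3.7 kcal/mol. Now the other methods. With the geometry's own basis set kept, going from B3LYP-D3(BJ)/def2-SVP to PBE0-D3(BJ)/def2-SVP//B3LYP-D3(BJ)/def2-SVP, in electronic energy in the gas phase, lowers the barrier, counted from the separated molecules, by 4.3 kcal/mol. For the remaining level, going from B3LYP-D3(BJ)/def2-SVP to ωB97X-D/6-311+G(d,p)//B3LYP-D3(BJ)/def2-SVP, in electronic energy in the gas phase, raises the barrier, counted from the separated molecules, by 3.5 kcal/mol.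

Now the barriers themselves, in the same order. The starting value is a barrier of 26.8 kcal/mol in electronic energy above the separated molecules at B3LYP-D3(BJ)/def2-SVP in the gas phase. Next I note a barrier of 26.0 kcal/mol in electronic energy above the separated molecules at B3LYP-D3(BJ)/6-31G(d)//B3LYP-D3(BJ)/def2-SVP in the gas phase. The third entry is a barrier of 30.6 kcal/mol in electronic energy above the separated molecules at B3LYP-D3(BJ)/def2-TZVP//B3LYP-D3(BJ)/def2-SVP in the gas phase. Then comes a barrier of 22.5 kcal/mol in electronic energy above the separated molecules at PBE0-D3(BJ)/def2-SVP//B3LYP-D3(BJ)/def2-SVP in the gas phase. The list of barriers closes with a barrier of 30.3 kcal/mol in electronic energy above the separated molecules at ωB97X-D/6-311+G(d,p)//B3LYP-D3(BJ)/def2-SVP in the gas phase.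

Reaction energies get their own paragraph, same order again. The calculation finds a 10.7 kcal/mol reaction energy in electronic energy between the separate, relaxed molecules of the two sides at B3LYP-D3(BJ)/def2-SVP in the gas phase. Beside it stands a 9.0 kcal/mol reaction energy in electronic energy between the separate, relaxed molecules of the two sides at B3LYP-D3(BJ)/6-31G(d)//B3LYP-D3(BJ)/def2-SVP in the gas phase. The triple-zeta single points yield a 14.9 kcal/mol reaction energy in electronic energy between the separate, relaxed molecules of the two sides at B3LYP-D3(BJ)/def2-TZVP//B3LYP-D3(BJ)/def2-SVP in the gas phase. For the fourth level I have a 2.5 kcal/mol reaction energy in electronic energy between the separate, relaxed molecules of the two sides at PBE0-D3(BJ)/def2-SVP//B3LYP-D3(BJ)/def2-SVP in the gas phase. The fifth value is an 8.7 kcal/mol reaction energy in electronic energy between the separate, relaxed molecules of the two sides at ωB97X-D/6-311+G(d,p)//B3LYP-D3(BJ)/def2-SVP in the gas phase.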